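How high is the barrier of this step, and how can one saddle point carry several different numbers?

Let us begin with the step as drawn: `C[CH:7]([CH3:6])[S@@:2](C)=[N:4]C(=O)c1ccc(F)cc1>>C[CH:7]=[CH2:6].C[S:2][NH:4]C(=O)c1ccc(F)cc1`. On the left, S2 holds a methyl group and an isopropyl group through C7. N4 is doubly bonded to S2 and carries the para-fluorobenzoyl group. C6 is one of the two methyl carbons of the isopropyl group, and it holds H6. On the right, the former H6 sits on N4, and S2 keeps its methyl group and stays bonded to N4. The H6-N4 bond forms, the H6-C6 bond breaks, the C7-S2 bond breaks, and C6-C7 rises to a double bond.

The step drawn here, read from left to right, is a syn elimination of a sulfilimine over five centres, the nitrogen taking the beta hydrogen, giving an alkene and a sulfenamide.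

One forecaster reasoned from the structures alone that N4 would carry considerable negative charge and reach across for H6. The forecaster argued that the secondary carbon C7 should ease the departure of sulfur. It reasoned that the benzoyl group should make N4 less basic and raise the barrier somewhat. It expected N4 to remain more nucleophilic than a sulfoxide oxygen, and it expected a barrier well below those of sulfoxide eliminations. For the overall balance, one would expect strong and moderate bonds to be traded for a nitrogen-hydrogen bond and a carbon-carbon pi bond. The forecaster reasoned that a weak polarised sulfur-nitrogen double bond would become a normal single bond, and it expected these changes to balance with a net gain, mildly downhill.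

To put a height on the climb, unless the sentence names something else, read every energy as electronic energy at ωB97M-V/def2-TZVP on geometries from B3LYP-D3(BJ)/def2-SVP in the gas phase and every barrier as measured from the reactant at its lowest located minimum. The calculation arrives at a barrier of 34.5 kcal/mol at ωB97M-V/def2-TZVP//B3LYP-D3(BJ)/def2-SVP in the gas phase, in electronic energy, above the reactant at its lowest located minimum.

The blind forecast of 24.0 kcal/mol for the barrier in electronic energy above the reactant at its lowest located minimum at ωB97M-V/def2-TZVP//B3LYP-D3(BJ)/def2-SVP in the gas phase turned out 10.5 kcal/mol too low.

Now keep the saddle point and the minima fixed and change only the level. The barrier in electronic energy above the reactant at its lowest located minimum in the gas phase, always with the saddle point and the minima on both sides as optimised at B3LYP-D3(BJ)/def2-SVP, comes to 23.9 kcal/mol at B3LYP-D3(BJ)/def2-SVP, 30.3 kcal/mol at ωB97X-D/6-311+G(d,p), 33.4 kcal/mol at ωB97X-D/def2-TZVP and 34.5 kcal/mol at ωB97M-V/def2-TZVP. Seen as a shift, set against B3LYP-D3(BJ)/def2-SVP, ωB97X-D/6-311+G(d,p)//B3LYP-D3(BJ)/def2-SVP raises the barrier, counted from the reactant at its lowest located minimum, by 6.4 kcal/mol; both barriers are in electronic energy in the gas phase. In the same way, set against B3LYP-D3(BJ)/def2-SVP, ωB97X-D/def2-TZVP//B3LYP-D3(BJ)/def2-SVP raises the barrier, counted from the reactant at its lowest located minimum, by 9.5 kcal/mol; both barriers are in electronic energy in the gas phase.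

The medium is the last thing varied here, and there are four continuum settings to go through. Take one of them: the barrier, counted from the reactant at its lowest located minimum, moves by 0.9 kcal/mol on the way from the gas phase into a conductor-like polarizable continuum model of acetonitrile, at B3LYP-D3(BJ)/def2-SVP, in electronic energy: the two values count as about the same. Next, the barrier, counted from the reactant at its lowest located minimum, moves by 0.6 kcal/mol on the way from the gas phase into the SMD (solvation model based on density) continuum model of acetonitrile, at B3LYP-D3(BJ)/def2-SVP, in electronic energy: the two values count as about the same. Then comes the other solvent, where the barrier, counted from the reactant at its lowest located minimum, moves by 0.6 kcal/mol on the way from the gas phase into a conductor-like polarizable continuum model of toluene, at B3LYP-D3(BJ)/def2-SVP, in electronic energy: the two values count as about the same. Finally, the barrier, counted from the reactant at its lowest located minimum, moves by 0.1 kcal/mol on the way from the gas phase into the SMD (solvation model based on density) continuum model of toluene, at B3LYP-D3(BJ)/def2-SVP, in electronic energy: the two values count as about the same.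

So where does the step lead? The path ends with a reaction energy of -0.5 kcal/mol at ωB97M-V/def2-TZVP//B3LYP-D3(BJ)/def2-SVP in the gas phase, in electronic energy, between the minima at the two ends of the path. The geometry's own level gives a reaction energy of -6.8 kcal/mol at B3LYP-D3(BJ)/def2-SVP in the gas phase, in electronic energy, between the minima at the two ends of the path. The separated species come to a reaction energy of 5.3 kcal/mol at ωB97M-V/def2-TZVP//B3LYP-D3(BJ)/def2-SVP in the gas phase, in electronic energy, between the separate, relaxed molecules of the two sides.

The blind forecast of -6.0 kcal/mol for the reaction energy in electronic energy between the separate, relaxed molecules of the two sides at ωB97M-V/def2-TZVP//B3LYP-D3(BJ)/def2-SVP in the gas phase turned out 11.3 kcal/mol too low.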